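Look at the two reactants as drawn, `N[C:6](C[O:5][CH:8]=O)=[O:3]` and `O=[CH:8][O:5]C[CH:6]=[O:3]`. Each has a formate ester whose oxygen O5 is tied through a methylene group to the carbonyl carbon C6. What differs? Only the group on C6: an amino group in one member, a hydrogen in the other. You see where that puts the change: directly on a reacting atom. In the product, `N[C@@:6]1([O:3][CH:8]=O)C[O:5]1` for the amino member, C6-O5 forms and closes a three-membered ring. O3-C8 forms as well, O5-C8 breaks, and the formyl group sits on the other oxygen. The reacting atoms C6, O5, C8 and O3 make a ring of four atoms at the saddle point.

What would you say from the structures alone? The forecaster reasoned that the attack of O5 on C6 is the heart of the event. It expected the electrophilic character of C6 in the reactant to govern the barrier. The forecaster thought an aldehyde carbon would accept that attack readily. It argued that donation from the nitrogen lone pair would blunt C6 in the amino member, and that this donation would have to be given up as C6 becomes tetrahedral. The formyl transfer was expected to distinguish the two members very little. The forecaster therefore expected the hydrogen member to have the clearly lower barrier, by the margin it thought would separate addition to an aldehyde from addition to an amide.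

A word on conventions: the level is ωB97X-D3/def2-TZVP in the gas phase and the energies are given in electronic energy, unless something else is named; a barrier is counted from the reactant as the data set optimised it. The energies at ωB97X-D3/def2-TZVP are those of the data set of Grambow, Pattanaik and Green; the set checked for each saddle point that the motion of the imaginary mode fits the bonds that change and reports no path followed down from any of them; bond orders, charges and any energy named at B3LYP-D3(BJ)/def2-SVP are ours, on the data set's geometries. Which of the two, then: the blind forecast that the hydrogen member would have the lower barrier does not hold: the barrier in electronic energy at ωB97X-D3/def2-TZVP in the gas phase (above the reactant as the data set optimised it) for the hydrogen member, 63.4 kcal/mol, is higher than that for the amino member, 61.3 kcal/mol. As for the size of the gap, the blind forecast of 9.0 kcal/mol for the gap by which the hydrogen member would lie below the other, both barriers taken in electronic energy at ωB97X-D3/def2-TZVP in the gas phase (above the reactant as the data set optimised it), came out 11.1 kcal/mol too large. From one member to the other, the barrier in electronic energy at ωB97X-D3/def2-TZVP in the gas phase (above the reactant as the data set optimised it) of the amino member lies 2.1 kcal/mol below that of the hydrogen member.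

Now set the two saddle points side by side. The varied group stands on C6. You ask about C6-O5 at once: C6-O5 at the transition state of the amino member, 1.96 Å, is longer than that bond at the transition state of the hydrogen member, 1.70 Å. What of the new bond to the formyl carbon? Here O3-C8 at the transition state of the amino member, 1.47 Å, is shorter than that bond at the transition state of the hydrogen member, 1.77 Å. And for the bond that breaks, O5-C8 at the transition state of the hydrogen member, 1.74 Å, is shorter than that bond at the transition state of the amino member, 2.18 Å.

How far has each bond come? Note that by bond order is meant the Wiberg bond order in the IAO basis, at B3LYP-D3(BJ)/def2-SVP on the data set's geometries. Within the amino member, O3-C8 is further along than C6-O5 at the transition state of the amino member, and O5-C8 is further along than C6-O5 at the transition state of the amino member. Within the hydrogen member, O5-C8 and C6-O5 are about equally far along at the transition state of the hydrogen member, while at the transition state of the hydrogen member, O3-C8 is less advanced than O5-C8. Averaged over the bonds, the mean share of their change in bond order that the three forming and breaking bonds have made at the transition state of the hydrogen member, 50%, is smaller than that at the transition state of the amino member, 64%. On position, the transition state of the amino member is late, and the transition state of the hydrogen member is central. On how evenly the bonds change, the synchronicity at the transition state of the hydrogen member, 0.91, is larger than that at the transition state of the amino member, 0.76. For the two sides of the step, the reaction energy in electronic energy at ωB97X-D3/def2-TZVP in the gas phase (between the two sides as the data set optimised them) for the hydrogen member, 20.3 kcal/mol, is lower than that for the amino member, 38.1 kcal/mol.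

And the breaking bond's length at the transition state, set against the barrier?

In this pair the lower barrier in electronic energy at ωB97X-D3/def2-TZVP in the gas phase goes with the longer O5-C8 distance at the transition state.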